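What has to be known before anyone can speak of a barrier? The forecaster's first thought went to the drawing itself: `CC[C:9]#[N+:5][CH2-:7].C[C:6](C1OCCO1)=[CH2:2]>>CC[C:9]1=[N:5][CH2:7][C@@:6](C)(C2OCCO2)[CH2:2]1`. The step drawn here, read from left to right, is a 1,3-dipolar cycloaddition of a nitrile ylide to an alkene. Partner A is `[CH2-:7][N+:5]#[C:9]CC`, which bears N5, C7 and C9, and partner B is `[CH2:2]=[C:6](C)C1OCCO1`, which bears C2 and C6. In partner A, C7 is a methylene end and C9 carries an ethyl group. In partner B, C2 is the methylene end of the double bond, and C6 carries a methyl group and the dioxolane ring. Two bonds form, C9-C2 and C7-C6. The product as drawn holds a five-membered ring.

How high should the climb be? The forecaster reasoned that partner A would have high-lying filled orbitals and would be strongly nucleophilic. It reasoned that partner B would be only weakly activated. It expected a low intrinsic barrier for the pair, and it thought the ethyl group on C9 and the substitution at C6 would add some cost. On those lines the forecaster guessed a single figure for the barrier.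

What about the two contacts? The forecaster reasoned that the two bonds would form unequally. It expected C9 to be the more electrophilic end of the dipole (probably a mistake, as that carbon is usually the nucleophilic end of a nitrile ylide) and to meet the open methylene C2, so C9-C2 should be the tighter contact. It expected C7-C6 to stay long because C6 would carry a methyl and an acetal group and become quaternary.

And where on the path should the saddle point lie? The forecaster concluded that the transition state would be early. It reasoned that both contacts would stay far from bonding values and that the dipole would be only partly bent. It argued that the barrier should be low beside the large energy of ring closure.

Now the calculation. Is there a true saddle point to speak of? The optimised structure has a single imaginary frequency of 272i cm-1.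

How high does it stand? What follows is electronic energy at ωB97M-V/def2-TZVP on geometries from B3LYP-D3(BJ)/def2-SVP in the gas phase, with each barrier counted from the complex of the two partners, wherever nothing else is named. A first figure is a barrier of 2.7 kcal/mol in electronic energy above the separated molecules at B3LYP-D3(BJ)/def2-SVP in the gas phase. The main figure is a barrier of 10.9 kcal/mol in electronic energy above the complex of the two partners at ωB97M-V/def2-TZVP//B3LYP-D3(BJ)/def2-SVP in the gas phase. The blind forecast of 11.0 kcal/mol for the barrier in electronic energy above the complex of the two partners at ωB97M-V/def2-TZVP//B3LYP-D3(BJ)/def2-SVP in the gas phase turned out 0.1 kcal/mol too high, which counts as a hit.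

What lies at the far end of the path? The calculation arrives at a reaction energy that comes to -74.6 kcal/mol in electronic energy between the minima at the two ends of the path at ωB97M-V/def2-TZVP//B3LYP-D3(BJ)/def2-SVP in the gas phase.

What does reaching the saddle point cost each partner? The electronic distortion energy of partner B at B3LYP-D3(BJ)/def2-SVP in the gas phase, 5.6 kcal/mol, is smaller than that of partner A, 9.3 kcal/mol. Set against that stands an electronic interaction energy of -12.3 kcal/mol between the two distorted partners at the transition state at B3LYP-D3(BJ)/def2-SVP in the gas phase.

Next, the contacts themselves. The saddle-point geometry has a C9-C2 distance of 2.42 Å at the transition state. The forecast of 2.15 Å for C9-C2 turned out 0.27 Å too short. For the bond to C6, the same structure shows a C7-C6 distance of 2.56 Å. The forecast of 2.55 Å for C7-C6 turned out 0.01 Å too short, which counts as a hit. For scale, the closed ring has a C9-C2 distance of 1.52 Å at the product end of the path and a C7-C6 distance of 1.56 Å.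

Distances alone leave open how much bonding is present, and that needs a second gauge. The charges are IAO charges and the bond orders are of Wiberg's kind, in the IAO basis, at B3LYP-D3(BJ)/def2-SVP. The new contacts carry a bond order of 0.24 for C9-C2 at the transition state and a bond order of 0.20 for C7-C6. The bonds already present carry a bond order of 1.66 for C2-C6 and a bond order of 1.47 for C7-N5.

Which way does charge move between the partners? Partner A has given up 0.13 e of charge at the transition state, and partner B has taken up 0.13 e of charge at the transition state.

How does the change run along the path? Along the path the bonds change in one stage, and along the path C9-C2 and C7-C6 change together.

One question remains, the place of the saddle point on that path. C9-C2 has covered 24% of the way to its product bond order at the transition state, and C7-C6 has covered 21% of the way to its product bond order. On average the two forming bonds stand at 23% of their change in bond order. The blind forecast that the transition state would be early holds: the transition state is early.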